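Question: how high is the barrier of this step, and which numbers can be quoted for one and the same saddle point?

As drawn, the reaction `CO/[CH:2]=[CH:3]\[CH:7]=[CH2:5].[CH2:6]=[CH2:1]>>CO[C@H:2]1[CH:3]=[CH:7][CH2:5][CH2:6][CH2:1]1` has a methoxy group on C2, an end carbon of the four-carbon chain. The neighbouring C3 bears only hydrogen, the other end C5 is a methylene end, and ethylene, with C1 and C6, carries no group at all. The step drawn here, read from left to right, is a Diels-Alder reaction. Two bonds form, C5-C6 and C2-C1, and a six-membered ring closes. C3-C7 rises to a double bond, while C5-C7, C3-C2 and C6-C1 drop to single bonds.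

The forecaster reasoned that the methoxy group should make the diene a better electron donor. It thought that ethylene as a poor acceptor would limit this help. It reasoned that the cis methoxy group should cost some energy on the way to the transition state. It concluded that the two effects should roughly cancel and that the barrier should lie close to that of the parent diene with ethylene. The forecaster reasoned that trading two pi bonds for two sigma bonds should release much energy. It thought that the lost conjugation of the methoxy group should take a slight amount off.

Now the barrier itself. Energies are given in electronic energy at ωB97M-V/def2-TZVP//B3LYP-D3(BJ)/def2-SVP in the gas phase and a barrier is counted from the separated molecules, unless something else is named. The calculation arrives at a barrier of 25.8 kcal/mol above the separated molecules, in electronic energy at ωB97M-V/def2-TZVP//B3LYP-D3(BJ)/def2-SVP in the gas phase. The blind forecast of 24.0 kcal/mol for the barrier in electronic energy above the separated molecules at ωB97M-V/def2-TZVP//B3LYP-D3(BJ)/def2-SVP in the gas phase was 1.8 kcal/mol too low, which counts as a hit.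

The next rung of the ladder is a barrier of 28.2 kcal/mol above the separated molecules, in electronic energy with zero-point energy at ωB97M-V/def2-TZVP//B3LYP-D3(BJ)/def2-SVP in the gas phase. Enthalpy comes in as a barrier of 26.7 kcal/mol above the separated molecules, in enthalpy at ωB97M-V/def2-TZVP//B3LYP-D3(BJ)/def2-SVP in the gas phase. Free energy then appears as a barrier of 40.3 kcal/mol above the separated molecules, in free energy (harmonic, 1 atm) at ωB97M-V/def2-TZVP//B3LYP-D3(BJ)/def2-SVP in the gas phase. Treating the low modes differently gives a barrier of 40.1 kcal/mol above the separated molecules, in free energy (low modes after Grimme, 1 atm) at ωB97M-V/def2-TZVP//B3LYP-D3(BJ)/def2-SVP in the gas phase. A standard state for a dissolved species fixes the reference concentration of each molecule, here molar, in place of the pressure of a gas. Changing the standard state gives a barrier of 38.5 kcal/mol above the separated molecules, in free energy (harmonic, 1 M) at ωB97M-V/def2-TZVP//B3LYP-D3(BJ)/def2-SVP in the gas phase. The low-mode treatment then stands at a barrier of 38.2 kcal/mol above the separated molecules, in free energy (low modes after Grimme, 1 M) at ωB97M-V/def2-TZVP//B3LYP-D3(BJ)/def2-SVP in the gas phase.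

The level of theory is the other variable. One set of structures, the saddle point and the minima on both sides as optimised at B3LYP-D3(BJ)/def2-SVP, gives a barrier in electronic energy above the separated molecules in the gas phase of 19.7 kcal/mol at B3LYP-D3(BJ)/def2-SVP, 19.2 kcal/mol at B3LYP-D3(BJ)/6-31G(d), 23.3 kcal/mol at B3LYP-D3(BJ)/def2-TZVP, 25.6 kcal/mol at ωB97X-D/6-311+G(d,p) and 25.8 kcal/mol at ωB97M-V/def2-TZVP. Taking the levels in turn, with B3LYP-D3(BJ)/def2-SVP as the reference, B3LYP-D3(BJ)/6-31G(d)//B3LYP-D3(BJ)/def2-SVP moves the barrier, counted from the separated molecules, by no more than 0.5 kcal/mol, in electronic energy in the gas phase: the two values count as about the same. Next, with B3LYP-D3(BJ)/def2-SVP as the reference, B3LYP-D3(BJ)/def2-TZVP//B3LYP-D3(BJ)/def2-SVP gives a barrier, counted from the separated molecules, that is 3.6 kcal/mol higher, in electronic energy in the gas phase. Finally, with B3LYP-D3(BJ)/def2-SVP as the reference, ωB97X-D/6-311+G(d,p)//B3LYP-D3(BJ)/def2-SVP gives a barrier, counted from the separated molecules, that is 5.9 kcal/mol higher, in electronic energy in the gas phase.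

The step ends with a -43.0 kcal/mol reaction energy between the minima at the two ends of the path, in electronic energy at ωB97M-V/def2-TZVP//B3LYP-D3(BJ)/def2-SVP in the gas phase. The geometry's own level gives a -40.5 kcal/mol reaction energy between the minima at the two ends of the path, in electronic energy at B3LYP-D3(BJ)/def2-SVP in the gas phase. The calculation also has a -44.8 kcal/mol reaction energy between the separate, relaxed molecules of the two sides, in electronic energy at ωB97M-V/def2-TZVP//B3LYP-D3(BJ)/def2-SVP in the gas phase. The blind forecast of -40.0 kcal/mol for the reaction energy in electronic energy between the separate, relaxed molecules of the two sides at ωB97M-V/def2-TZVP//B3LYP-D3(BJ)/def2-SVP in the gas phase was 4.8 kcal/mol too high.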